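The one bond that has to break in `O=[C:4]1[CH:7]=[C:1](C(F)(F)F)[C@@H:9]1C1CC1>>O=[C:4]=[CH:7]/[C:1](C(F)(F)F)=[CH:9]\C1CC1` is C4-C9, and no bond has to be made between atoms that were apart. The step drawn here, read from left to right, is an electrocyclic ring opening of a cyclobutenone to a vinylketene. On the left stands `O=[C:4]1[CH:7]=[C:1](C(F)(F)F)[C@@H:9]1C1CC1`, a ring of four carbons that holds a ketone and one carbon-carbon double bond. C4 is the carbonyl carbon, joined to the oxygen, to C7 and to C9. C7 carries one hydrogen and is double-bonded to C1. C1 carries the trifluoromethyl group and is singly bonded to C9. C9 is a stereocentre, with one hydrogen and a cyclopropyl group on it. On the right stands `O=[C:4]=[CH:7]/[C:1](=[CH:9]\C1CC1)C(F)(F)F`, an open chain with no ring left but the cyclopropyl group. At one end of the chain, the oxygen, C4 and C7 make up the ketene unit, and C4-C7 rises to a double bond. In the middle, C7-C1 drops to a single bond and C1-C9 rises to a double bond, which gives the vinyl part of the product. C9 is no stereocentre in the product. Reaction energies are differences between the reactant and the product, each at its lowest located minimum; both levels are run on one set of geometries, from B3LYP-D3(BJ)/def2-SVP; electronic energies in the gas phase are used throughout. This step's reaction energy is -8.4 kcal/mol at B3LYP-D3(BJ)/def2-SVP and -5.5 kcal/mol at ωB97M-V/def2-TZVP: a shift of +2.9 kcal/mol. In this class, with 919 steps counted, the same change of level shifts the reaction energy by +2.6 kcal/mol in the median, by +1.2 kcal/mol to +4.1 kcal/mol in eight of ten; this step, one of those counted, lies inside that span. For a further step of this class, the estimate of the reaction energy at ωB97M-V/def2-TZVP is the value at B3LYP-D3(BJ)/def2-SVP plus 2.6 kcal/mol, usually to within 1.5 kcal/mol, that span's farthest reach from its median; it is the shift's spread that the margin measures: how near either level comes to the true value is another matter. Applied to this step, the rule turns -8.4 kcal/mol into -5.8 kcal/mol (plus 2.6 kcal/mol); at ωB97M-V/def2-TZVP the calculation gives -5.5 kcal/mol, a gap of 0.3 kcal/mol, inside the margin.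

How often such an estimate holds was counted on some computed cases of the class; for further cases it may hold less often.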